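Let us begin with what the forecaster could see: the two structures, the list of bonds that change, the level, the medium and the question asked. It could see no number from the calculation. We put the two molecules on the board. Partner A is `C[NH:8][CH:1]=O`, which bears C1 and N8, and partner B is `C/[CH:9]=[CH:6]/O`, which bears C6 and C9. Partner A has its methyl group on N8 and its oxygen on the formyl carbon C1. Partner B carries a hydroxyl group on C6 and a methyl group on C9, with a double bond between those two carbons. In the product C1 is bonded to C6, and N8 is bonded to C9. So C1-C6 forms, N8-C9 forms, N8-C1 breaks, and C6-C9 drops to a single bond. The four atoms C1, N8, C9 and C6 make up a ring of four at the transition state.

The forecaster pictured the step as a four-centre insertion of that double bond into the carbon-nitrogen bond of the amide. It mistakenly reasoned that the hydroxyl group would make C6 nucleophilic, though an enol's nucleophilic carbon is the far one, here C9, and on that premise it saw the attack of C6 on C1 as the leading event and the transfer of N8 to C9 trailing. The forecaster expected C1-C6 near the typical separation of a forming carbon-carbon bond, and it expected N8-C9 to be noticeably longer. The forecaster argued that the step trades an amide carbon-nitrogen bond and a pi bond for two sigma bonds. It judged that trade to be roughly thermoneutral to mildly exothermic, so it expected a transition state in the central region. The forecaster reasoned that no catalyst, solvent or proton relay assists, so the amide would have to give up its conjugation and the alkene its pi bond in one event. It argued that thermal four-centre processes are orbitally disfavoured, and it expected a barrier above anything a simple polar addition would show. The forecaster concluded with a single figure for that barrier.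

Now the calculation, and first the energies. Before any energy goes on the board we fix the convention: energies are given in electronic energy at ωB97M-V/def2-TZVP//B3LYP-D3(BJ)/def2-SVP in the gas phase, unless something else is named, and a barrier is counted from the separated molecules. How is the climb shared out between the partners? The electronic distortion energy of partner A at B3LYP-D3(BJ)/def2-SVP in the gas phase, 32.7 kcal/mol, is larger than that of partner B, 17.7 kcal/mol. The 32.7 kcal/mol of electronic energy to distort partner A, the 17.7 kcal/mol of electronic energy to distort partner B and the electronic interaction energy of 5.0 kcal/mol between them add up to the barrier of 55.4 kcal/mol in electronic energy above the separated molecules at B3LYP-D3(BJ)/def2-SVP in the gas phase. For the barrier we are after, the calculation has a barrier of 57.9 kcal/mol in electronic energy above the separated molecules at ωB97M-V/def2-TZVP//B3LYP-D3(BJ)/def2-SVP in the gas phase. The blind forecast of 48.0 kcal/mol for the barrier in electronic energy above the separated molecules at ωB97M-V/def2-TZVP//B3LYP-D3(BJ)/def2-SVP in the gas phase was 9.9 kcal/mol too low.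

The geometry of the saddle point comes next. The path ends with C1-C6 measuring 1.53 Å at the product end of the path, and the optimised saddle point has C1-C6 measuring 1.86 Å at the transition state. The forecast of 1.90 Å for C1-C6 was 0.04 Å too long, which counts as a hit. For the link from nitrogen to C9 we write N8-C9 measuring 1.46 Å at the product end of the path beside N8-C9 measuring 2.06 Å at the transition state. The forecast of 2.30 Å for N8-C9 was 0.24 Å too long. The amide link comes in as N8-C1 measuring 1.36 Å at the reactant end of the path and stands as N8-C1 measuring 1.55 Å at the transition state.

Now the electrons. We fix the scheme for them: the bond orders are of Wiberg's kind, in the IAO basis and the charges are IAO charges, at B3LYP-D3(BJ)/def2-SVP. For the frontier orbitals, the gap from the HOMO of partner A to the LUMO of partner B at B3LYP-D3(BJ)/def2-SVP, 8.0 eV, is larger than the gap from the HOMO of partner B to the LUMO of partner A at B3LYP-D3(BJ)/def2-SVP, 6.6 eV. Across the two molecules, partner B has given up 0.19 e of charge at the transition state, and partner A has taken up 0.19 e of charge at the transition state. At C9 we write C9 with a charge of -0.21 e at the reactant end of the path and C9 with a charge of 0.05 e at the transition state. Its neighbour appears as C6 with a charge of 0.05 e at the reactant end of the path and C6 with a charge of -0.03 e at the transition state.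

Then the bonds themselves. The calculation assigns C1-C6 with a bond order of 0.52, N8-C9 with a bond order of 0.35 and N8-C1 with a bond order of 0.82. The drawn double bond stands as C6-C9 with a bond order of 1.24. Measured between the two ends of the path, C1-C6 has made 55% of its change in bond order, and N8-C9 has made 35% of its change in bond order. Likewise, N8-C1 has made 34% of its change in bond order. The three forming and breaking bonds have made 41% of their change in bond order on average. As for its place on the path, the blind forecast that the transition state would be central holds: the saddle point is central.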